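`CC(C)(C)CC[S@H+:3][SiH2-:6]`

Describe how the step below runs from its reactant end to its product end, and give the place of the transition state and the height of the barrier.

In the reactant, S3 carries three groups: H3, Si6 and a chain of two methylene groups capped by a tert-butyl group. S3 bears a formal positive charge. Its neighbour Si6 bears a formal negative charge and holds two further hydrogens. The reaction as drawn is `CC(C)(C)CC[S@H+:3][SiH2-:6]>>CC(C)(C)CC[S:3][SiH3:6]`. The step drawn here, read from left to right, is a shift of a hydrogen from sulfur to silicon in the Lewis adduct of a silylene with a single thiol molecule, the second half of the insertion into the S-H bond, computed in the gas phase. On the right of the arrow, S3 is neutral and holds the carbon chain and Si6, while Si6 is neutral too and holds three hydrogens, the former H3 among them. The carbon chain is drawn alike on both sides of the arrow, and S3 and Si6 are joined on both sides. As drawn, Si6-H3 forms and S3-H3 breaks. H3 is thus the one atom that changes its partner in the drawing, so the reasoning stays with S3, Si6 and H3.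

Two conventions come in here, ahead of the first numbers. Unless something else is named, an energy here is an electronic energy at B3LYP-D3(BJ)/def2-SVP in the gas phase and a barrier is counted from the minimum at the reactant end of the path. The bond orders are of Wiberg's kind, in the IAO basis and the charges are IAO charges. Along the path the bonds change in one stage.

The atom to look at is H3, with its two distances, to Si6 and to S3. The point at 10% of the stretch of the path in which the bonds change has an electronic energy at B3LYP-D3(BJ)/def2-SVP in the gas phase of 9.8 kcal/mol above the minimum at the reactant end of the path, with 2.18 Å for Si6-H3 (bond order 0.09), 1.37 Å for S3-H3 (0.89).

Where does the transition state lie? The transition state lies at 59% of the stretch of the path in which the bonds change.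

How high is the barrier there? The calculation gives a 14.8 kcal/mol barrier above the minimum at the reactant end of the path, in electronic energy at B3LYP-D3(BJ)/def2-SVP in the gas phase. Beside it stands an 18.8 kcal/mol barrier above the minimum at the reactant end of the path, in electronic energy at ωB97M-V/def2-TZVP//B3LYP-D3(BJ)/def2-SVP in the gas phase.

How far have the bonds at H3 changed at the transition state? At the transition state the two forming and breaking bonds stand, on average, at 56% of their change in bond order; under 40% counts as early and over 60% as late, so it is central; the per cent of the stretch measures something else, the place on the way.

The next place to look is again H3, with Si6-H3 and S3-H3 in view. The point at 72% of the stretch of the path in which the bonds change has an electronic energy at B3LYP-D3(BJ)/def2-SVP in the gas phase of 14.0 kcal/mol above the minimum at the reactant end of the path, with 1.58 Å for Si6-H3 (bond order 0.68), 1.75 Å for S3-H3 (0.30). At 72% of that stretch the path is not yet at its end: the energy there lies 57.4 kcal/mol above the minimum at the product end of the path. The whole step comes out with a reaction energy that comes to -43.4 kcal/mol between the minima at the two ends of the path, in electronic energy at B3LYP-D3(BJ)/def2-SVP in the gas phase.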